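The bonds to be made and broken stand in the drawing `CC[C:1](CC)([CH2:7]C(C)=O)[S@:8](C)=[O:6]>>CC[C:1](CC)=[CH:7]C(C)=O.C[S:8][OH:6]`: H7-O6 forms, while H7-C7 and C1-S8 break. The step drawn here, read from left to right, is a sulfoxide syn elimination.

The left side holds a single molecule, a sulfoxide with S8 as its sulfur atom, drawn with a defined configuration at that atom. S8 is bonded to C1, to O6 and to a methyl group. C1 bears two ethyl groups and carries no hydrogen of its own. C7, the methylene carbon bonded to C1, bears H7, one further hydrogen and an acetyl group. The right side holds two molecules. One is an unsaturated ketone, and in it C7-C1 rises to a double bond. This double bond stands directly beside the carbonyl group of the acetyl group. C1 bears two identical ethyl groups, so the double bond has no cis and trans forms. The other molecule is methanesulfenic acid, with three non-hydrogen atoms: the methyl carbon, S8 and O6. In it the former H7 is bonded to O6, and the sulfur-oxygen link, drawn double on the left, is drawn single. The configuration drawn at S8 has no counterpart on the right, where this sulfur atom has two neighbours.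

Each reaction energy is the difference between the separate, relaxed molecules of the two sides: what the product side has, less what the reactant side has; the level is B3LYP-D3(BJ)/def2-SVP in the gas phase, for geometries and harmonic frequencies too; throughout this class one molecule becomes two. The electronic reaction energy of this step, 8.7 kcal/mol, becomes 5.9 kcal/mol with zero-point energy: the correction amounts to -2.8 kcal/mol. Zero-point energy is what vibrations hold even at absolute zero; where one molecule splits, some of its vibrations turn into translation and rotation of the two parts, which takes from the product side's zero-point energy. Whatever the class, over 8,144 computed steps in which one molecule becomes two, the largest with 24 non-hydrogen atoms, -3.8 kcal/mol is the median correction, and from -5.0 kcal/mol to -2.4 kcal/mol lie four in five; for any such step of a class not counted here: take 3.8 kcal/mol off its electronic reaction energy; margin 1.4 kcal/mol. For the 93 steps counted in this class alone the correction has a median of -2.9 kcal/mol and spans -3.2 kcal/mol to -2.5 kcal/mol in four cases of five; the step told here stands inside that range. To estimate the reaction energy with zero-point energy of a further step of this class, take 2.9 kcal/mol off its electronic reaction energy and allow 0.4 kcal/mol, as far as that range reaches from the median; a margin here is on the correction alone, not on the reaction energy's own accuracy. Here the rule by the count of molecules yields 4.9 kcal/mol and the calculation 5.9 kcal/mol: a gap of 1.0 kcal/mol, inside that rule's margin of 1.4 kcal/mol. The class's rule on this step: 8.7 kcal/mol less 2.9 kcal/mol gives 5.8 kcal/mol, 0.1 kcal/mol from the computed 5.9 kcal/mol, inside the class's margin of 0.4 kcal/mol; of the two the class's rule lands nearer.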